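What could the forecaster see, and what not? It saw the reactant `[H]/N=[C:8](\[C:7](C)=[C:6]=[CH:4]C)[CH3:9]`, the two products `N=[C:8]=[CH2:9]` and `C[CH2:4][C:6]#[C:7]C`, and which bonds change. It saw no length, no bond order and no energy from the calculation.

What do the drawn structures say? H9 sits on the methyl carbon C9, which is bonded to the imine carbon C8. C8 is bonded to C7, and from C7 the allene runs over C6 to C4. In the products the former H9 sits on C4. So C4-H9 forms, C9-H9 breaks and C8-C7 breaks. C9-C8 rises to a double bond in the product that holds the nitrogen, and in the other product C7-C6 rises to a triple bond and C6-C4 drops to a single bond. The reacting atoms H9, C9, C8, C7, C6 and C4 make up a ring of six atoms at the transition state.

How did the forecaster come to its barrier? The forecaster reasoned that the carbon-carbon bond to be broken has nothing to weaken it and, mistakenly, that the methyl hydrogen is not acidic in any useful sense; in fact that hydrogen is alpha to the imine, which raises its acidity. It reasoned that the saddle point would be reached largely by stretching a strong sigma bond. The forecaster thought that the allene and the growing cumulated imine would give something back, but it expected this help to come mostly beyond the transition state. The barrier it expected was accordingly that of a thermally demanding step.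

What did it picture for the geometry? The forecaster pictured H9 roughly in the middle between C9 and C4, and its value for the forming bond to C4 should be read in that light. The forecaster argued that the cyclic shift of electrons would need C8-C7 to be stretched well beyond a single bond. The forecaster judged bond making and bond breaking to be balanced and the two products to be only partly formed, so it expected a central transition state.

The RGD1 data set gives the saddle point and the energies: electronic energies at B3LYP-D3/TZVP in the gas phase, each side as the set optimised it, each molecule on its own. Ours, on the set's geometries, are the bond orders (Wiberg, IAO basis) and the IAO charges, at B3LYP-D3(BJ)/def2-SVP. The set assigned the saddle point to this reaction with a trained classifier, and it reports no path followed from it at a DFT level.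

Where is the hydrogen at the saddle point? The optimised structure has C4-H9 at 1.38 Å at the transition state, and the forecast of 1.40 Å for C4-H9 is 0.02 Å longer than the calculated value and counts as a hit. On its other side stands C9-H9 at 1.40 Å.

How long is the breaking carbon-carbon bond? The calculation finds C8-C7 at 2.35 Å. The forecast of 2.15 Å for C8-C7 is 0.20 Å shorter than the calculated value.

How much bonding is left in these three? The bond orders show C4-H9 with a bond order of 0.44 and C9-H9 with a bond order of 0.46, beside C8-C7 with a bond order of 0.28.

How far has each bond come? C4-H9 stands at 47% of its change in bond order, and C9-H9 stands at 51% of its change in bond order. For the carbon-carbon bond, C8-C7 stands at 73% of its change in bond order. On average the three forming and breaking bonds stand at 57% of their change in bond order. As to the look of the transition state, the blind forecast that the transition state would be central holds: the saddle point is central.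

What do the energies say? For the fragmentation as a whole the data set has a reaction energy of 33.2 kcal/mol. The way back has a reverse barrier above the separate products that comes to 37.4 kcal/mol. In the forward direction the climb comes out as a barrier above the reactant that comes to 70.6 kcal/mol, and the blind forecast of 44.0 kcal/mol for the barrier lies 26.6 kcal/mol under the calculated value.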